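`OC(Cc1[c:2]c(OC[CH:7]=[CH2:4])ccc1O[C@@H]1O[C@@H]([C@H]([C@@H]([C@H]1O)O)O)CO)=O`

The bonds at stake are C4-C2 and C4-C7, in `OC(Cc1[c:2]c(OC[CH:7]=[CH2:4])ccc1O[C@@H]1O[C@@H]([C@H]([C@@H]([C@H]1O)O)O)CO)=O>>O[C@H]1[C@H](Oc2ccc3[c:2](c2CC(=O)O)[CH2:4][CH:7]CO3)O[C@@H]([C@@H](O)[C@@H]1O)CO`. C4-C2 has to be made, between the radical carbon C2 of the benzene ring and the terminal methylene carbon C4 of the allyl group. Nothing has to be broken outright: C4-C7, a double bond in the reactant, becomes a single bond, and C7 carries the radical in the product. The step is an attack of an aryl radical on an allyl group that makes a six-membered ring.

What sits beside the reacting atoms? C2 stands between two ring carbons: one bears the ether oxygen of the allyl group, the other a carboxymethyl side chain. The next ring carbon along carries the oxygen of a sugar. A drawing gives neither lengths nor energies, so the questions have to be put one at a time.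

What is the length of the double bond that has to change? The calculation returns C4-C7 measuring 1.32 Å at the path's reactant end. At the saddle point, how far apart are the two carbons that have to bond, and how far has the double bond stretched? The computed structure has C4-C2 at 2.34 Å at the saddle, beside C4-C7 of length 1.35 Å at the saddle. What do the same pairs of atoms look like once the ring is closed? The computed structure has a C4-C2 separation of 1.51 Å at the end of the path and a C4-C7 distance of 1.48 Å at the path's product end.

Lengths alone leave the cost open. For the energies, barriers count from the minimum at the start of the path, as gas-phase electronic energy. Both energies and geometries stem from OrbMol v2, which is a neural network potential. How high is the climb to the saddle point? This step has a barrier of 5.3 kcal/mol. And where does the step come out? Its balance is a reaction energy of -39.3 kcal/mol, between the minima at either end. The path was traced from one initial conformer. The potential was trained to match ωB97M-V in def2-TZVPD.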